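`C=[CH:9][O:8][NH:3][C:6](C)=O`

On seeing the structures, the forecaster pictured the vinyl carbon C9 moving from O8 to N3 while the nitrogen-oxygen bond stays intact. The starting compound `C=[CH:9][O:8][NH:3][C:6](C)=O` carries the vinyl group on oxygen and an acetyl group and a hydrogen on nitrogen. In the product `C=[CH:9][N@@H+:3]([O-:8])[C:6](C)=O` the nitrogen holds the vinyl group, the hydrogen and the acetyl group and bears a formal positive charge, and O8 bears a formal negative charge. N3-C9 forms and C9-O8 breaks, and the three atoms N3, O8 and C9 make up the ring of the transition state.

The forecaster reasoned that a vinyl group should bridge two neighbouring atoms more readily than a saturated carbon would. The forecaster argued that the double bond could lend electron density to the three-centre arrangement. Against this, the forecaster held that the lone pair on N3 would be partly tied up by the acetyl group, so that N3 should be a weaker nucleophile. The forecaster also thought that a product with separated charges would find no stabilisation from a surrounding medium. From this the forecaster inferred that the transition state should look like the product. Both partial bonds to C9 were expected to be stretched, and the forming one was expected to be the shorter of the two. For the barrier, the forecaster judged that the constrained ring, the acylated nitrogen and the charge-separated product should all push it up, and that the bridging ability of the vinyl group would temper it.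

Now the calculation. In its course, the path has a single stage. At the ends of the path the calculation gives a C9-O8 distance of 1.37 Å at the reactant end of the path and an N3-C9 distance of 1.46 Å at the product end of the path. The saddle point shows N3-C9 at 1.58 Å and C9-O8 at 1.69 Å at the transition state. For the electronic side of the geometry a convention is needed: the bond orders are of Wiberg's kind, in the IAO basis and the charges are IAO charges, at B3LYP-D3(BJ)/def2-SVP. The calculation finds N3-C9 with a bond order of 0.67 at the transition state and C9-O8 with a bond order of 0.48. Counted as progress, N3-C9 stands at 71% of its change in bond order, and C9-O8 stands at 57% of its change in bond order. As a mean, the two forming and breaking bonds have made 64% of their change in bond order on average. The acetyl side of the nitrogen appears as N3-C6 with a bond order of 0.94. The charges describe how the separation of charge builds up. The calculation puts -0.19 e on N3 at the reactant end of the path and -0.25 e on O8. At the saddle point it puts -0.01 e on N3 at the transition state and -0.45 e on O8.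

The question of height remains, and a convention comes with it: unless something else is named, an energy here is an electronic energy at ωB97M-V/def2-TZVP on geometries from B3LYP-D3(BJ)/def2-SVP in the gas phase, and a barrier is counted from the minimum at the reactant end of the path. For the climb, the same saddle point gives a barrier in electronic energy above the minimum at the reactant end of the path in the gas phase of 63.6 kcal/mol at B3LYP-D3(BJ)/def2-SVP, 61.9 kcal/mol at M06-2X/def2-TZVP and 61.9 kcal/mol at ωB97M-V/def2-TZVP. Across the whole step the calculation gives a reaction energy of 29.9 kcal/mol in electronic energy between the minima at the two ends of the path at ωB97M-V/def2-TZVP//B3LYP-D3(BJ)/def2-SVP in the gas phase.

The verdicts can now be taken item by item. On the position of the saddle point along the path, the blind forecast that the transition state would be late holds: the saddle point is late. For the forming bond, the blind forecast of 1.80 Å for N3-C9 at the transition state came out 0.22 Å too long. For the breaking bond, the forecast of 1.95 Å for C9-O8 came out 0.26 Å too long. On the height of the climb, the blind forecast of 40.0 kcal/mol for the barrier in electronic energy above the minimum at the reactant end of the path at ωB97M-V/def2-TZVP//B3LYP-D3(BJ)/def2-SVP in the gas phase came out 21.9 kcal/mol too low.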